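Let us put the step on the board as drawn: `C[N:1]1[C@H:2]([C:9]#[N:7])[C@@H:8]1C>>C[N:1]1[CH:2]=[C:9]=[N:7][C@@H:8]1C`. Which atom of the cyano group ends up bearing added negative charge on the way to the saddle point?

On the left we have a three-membered ring of one nitrogen and two carbons. The ring nitrogen N1 carries a methyl group, C8 carries a methyl group, and C2 carries the cyano group. On the right we have a five-membered ring in which N1, C2, C9, N7 and C8 all take part. In the drawing the ring bond C8-C2 breaks, and the new bond C8-N7 forms between the methyl-bearing carbon and the nitrogen end of the cyano group.

In e, and in the order reactant end of the path, transition state, product end, the labelled atoms bear these IAO charges, at B3LYP-D3(BJ)/def2-SVP: C8 0.01, 0.07, 0.08; C2 -0.08, 0.10, 0.06; C9 0.13, -0.13, -0.32; N7 -0.23, -0.23, -0.29; N1 -0.25, -0.23, -0.05.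

C9 is the carbon of the cyano group, bonded to C2 on one side and to N7 on the other, and in the product drawing it stands in the middle of two cumulated double bonds. The computed charges say that among the labelled atoms C9 has become more negative by 0.26 e on the way to the transition state, more than any other. Its neighbour C2 is the ring carbon that holds the cyano group and stays bonded to N1 throughout. For the opposite sign we read that among the labelled atoms C2 has become more positive by 0.18 e on the way to the transition state, more than any other. Looking over the whole set from N1 round to C8, about half of the shift in charge on the labelled atoms is done by the transition state.

The Wiberg bond orders (IAO basis, at B3LYP-D3(BJ)/def2-SVP) of the bonds that change, each at the reactant end of the path, at the transition state and at the product end: C8-N7 0.04, 0.46, 1.06; C8-C2 0.92, 0.27, 0.01; C2-N1 0.95, 1.00, 1.59; C9-N7 2.87, 1.90, 1.74.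

C8 is the atom common to both events in the drawing, leaving C2 and joining N7. With our eye on C8, the synchronicity at the transition state is 0.73: it is counted only over the bonds that form or break (C8-N7 and C8-C2), not over those that only change their order, and 1 would mean that all of them have gone through the same share of their change in bond order.

What remains is the cost of opening the small ring at C8 and closing the five-membered one at N7, and here the calculation finds a barrier of 97.3 kcal/mol in electronic energy above the minimum at the reactant end of the path at ωB97M-V/def2-TZVP//B3LYP-D3(BJ)/def2-SVP in the gas phase.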